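Student: What number do people mean when they quote the barrier of this hydrogen shift?

Tutor: Look at the drawing before any number. In `COC[CH2:6]/[CH:2]=[CH:8]\[CH:1]=[CH2:9]`, C6 is a saturated carbon that carries H6 and a methoxymethyl group, and it is joined to C2. At the other end of the diene sits C9, an unsubstituted methylene end. On the way to `COC/[CH:6]=[CH:2]\[CH:8]=[CH:1]/[CH3:9]`, H6-C6 breaks and H6-C9 forms. C6-C2 rises to a double bond, C2-C8 drops to a single bond, C8-C1 rises to a double bond, and C1-C9 drops to a single bond.

The forecaster reasoned that the chain must curl up for the transfer and that neither carbon would help the hydrogen on its way. It thought the bond to hydrogen at a secondary carbon would be somewhat weak, and that the nearby ether oxygen should help a little, so the climb should lie slightly under that of the parent pentadiene. The forecaster argued that the product's added alkyl substituent on a double bond should outweigh the cost of its extra cis arrangement, so the step should release some energy.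

A convention is needed now: energies are given in electronic energy at ωB97M-V/def2-TZVP//B3LYP-D3(BJ)/def2-SVP in the gas phase, unless something else is named, and a barrier is counted from the reactant at its lowest located minimum. For this saddle point the calculation gives a barrier of 39.3 kcal/mol in electronic energy above the reactant at its lowest located minimum at ωB97M-V/def2-TZVP//B3LYP-D3(BJ)/def2-SVP in the gas phase. On the height of the climb, the blind forecast of 34.0 kcal/mol for the barrier in electronic energy above the reactant at its lowest located minimum at ωB97M-V/def2-TZVP//B3LYP-D3(BJ)/def2-SVP in the gas phase came out 5.3 kcal/mol too low. The blind forecast of -4.0 kcal/mol for the reaction energy in electronic energy between the separate, relaxed molecules of the two sides at ωB97M-V/def2-TZVP//B3LYP-D3(BJ)/def2-SVP in the gas phase came out 2.8 kcal/mol too low.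

Now change the kind of energy. With zero-point energy one finds a barrier of 36.6 kcal/mol in electronic energy with zero-point energy above the reactant at its lowest located minimum at ωB97M-V/def2-TZVP//B3LYP-D3(BJ)/def2-SVP in the gas phase. Next comes a barrier of 35.7 kcal/mol in enthalpy above the reactant at its lowest located minimum at ωB97M-V/def2-TZVP//B3LYP-D3(BJ)/def2-SVP in the gas phase. The harmonic treatment yields a barrier of 38.7 kcal/mol in free energy (harmonic, 1 atm) above the reactant at its lowest located minimum at ωB97M-V/def2-TZVP//B3LYP-D3(BJ)/def2-SVP in the gas phase. The treatment after Grimme places each vibration's entropy between that of a harmonic oscillator and that of a free rotor, closer to the rotor the softer the vibration, while zero-point energy and enthalpy stay harmonic. It leads to a barrier of 37.9 kcal/mol in free energy (low modes after Grimme, 1 atm) above the reactant at its lowest located minimum at ωB97M-V/def2-TZVP//B3LYP-D3(BJ)/def2-SVP in the gas phase. At the other standard state the same saddle point has a barrier of 37.9 kcal/mol in free energy (low modes after Grimme, 1 M) above the reactant at its lowest located minimum at ωB97M-V/def2-TZVP//B3LYP-D3(BJ)/def2-SVP in the gas phase.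

Then the level of theory: with the saddle point and the minima on both sides kept as optimised at B3LYP-D3(BJ)/def2-SVP, the barrier in electronic energy above the reactant at its lowest located minimum in the gas phase comes to 35.6 kcal/mol at B3LYP-D3(BJ)/def2-SVP, 37.3 kcal/mol at B3LYP-D3(BJ)/def2-TZVP, 37.4 kcal/mol at ωB97X-D/def2-SVP and 39.3 kcal/mol at ωB97M-V/def2-TZVP. In the shifts, set against B3LYP-D3(BJ)/def2-SVP, B3LYP-D3(BJ)/def2-TZVP//B3LYP-D3(BJ)/def2-SVP raises the barrier, counted from the reactant at its lowest located minimum, by 1.8 kcal/mol, both in electronic energy in the gas phase. Likewise, set against B3LYP-D3(BJ)/def2-SVP, ωB97X-D/def2-SVP//B3LYP-D3(BJ)/def2-SVP raises the barrier, counted from the reactant at its lowest located minimum, by 1.8 kcal/mol, both in electronic energy in the gas phase.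

The medium comes at the end: going from the gas phase to the SMD (solvation model based on density) continuum model of acetonitrile at B3LYP-D3(BJ)/def2-SVP, in electronic energy, moves the barrier, counted from the reactant at its lowest located minimum, by 0.4 kcal/mol, which counts as about the same. For the other solvent, going from the gas phase to the SMD (solvation model based on density) continuum model of toluene at B3LYP-D3(BJ)/def2-SVP, in electronic energy, moves the barrier, counted from the reactant at its lowest located minimum, by 0.1 kcal/mol, which counts as about the same.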